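What can anyone know before a single energy exists? The forecaster could see the drawing and the bonds that change, and could see nothing computed: no distance, no bond order, no height of any path. The drawing is this: `COC(=O)C[C:5]1=[CH:3][CH:2]=[CH:6][C@:4]1(C)[CH:9]=O>>COC(=O)C[C@@:5]1([CH:9]=O)[CH:3]=[CH:2][CH:6]=[C:4]1C`. The step drawn here, read from left to right, is a [1,5]-sigmatropic shift of an acyl group around a cyclopentadiene ring. Read the structures with care. In the reactant, C4 is the saturated ring carbon, and it carries the methyl group and the formyl carbon C9. Its neighbour C5 carries the side chain with the ester group. C9-C4 breaks and C9-C5 forms. In the drawn product C5 is the quaternary centre, while C4 is trigonal and keeps the methyl group. Around the ring, C4-C6 and C3-C2 rise to double bonds, while C5-C3 and C2-C6 drop to single bonds.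

What could be reasoned from this alone? The forecaster reasoned that the carbonyl pi system would lie roughly parallel to the diene pi system in the bridging geometry. It reasoned that this overlap would spread electron density across the two changing bonds. A methyl group, the forecaster thought, would have to pass through a poorly bonded, radical-like arrangement. The barrier was therefore expected to lie far below that of an alkyl shift and close to that of a hydrogen shift on the same ring. The forecaster judged the two ends to be nearly equivalent, with the methyl group and the methylene-ester group acting as similar substituents. A step close to thermoneutral should then have a nearly symmetric transition state. C9 would be bonded partially and about equally to C4 and C5. Each distance was expected to exceed a full single bond and still allow real overlap. The forecaster concluded that the transition state should be central.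

A sceptic now asks for numbers, one question at a time. What is the energy convention? What follows is enthalpy at ωB97M-V/def2-TZVP on geometries from B3LYP-D3(BJ)/def2-SVP in the gas phase wherever nothing else is named, with each barrier counted from the minimum at the reactant end of the path. How many stages does the path have? The path has a single stage. How high is the climb? The calculation gives an 11.8 kcal/mol barrier in enthalpy above the minimum at the reactant end of the path at ωB97M-V/def2-TZVP//B3LYP-D3(BJ)/def2-SVP in the gas phase. The blind forecast of 20.0 kcal/mol for the barrier in enthalpy above the minimum at the reactant end of the path at ωB97M-V/def2-TZVP//B3LYP-D3(BJ)/def2-SVP in the gas phase lies 8.2 kcal/mol over the calculated value. And how do the two ends compare? The step carries a reaction energy of -2.3 kcal/mol in enthalpy between the minima at the two ends of the path at ωB97M-V/def2-TZVP//B3LYP-D3(BJ)/def2-SVP in the gas phase.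

Next come the distances, and they need reference points. The path opens with C9-C4 at 1.55 Å at the reactant end of the path and closes with C9-C5 at 1.54 Å at the product end of the path. Where does the migrating carbon stand between them? The optimised structure has C9-C5 at 1.87 Å at the transition state. The forecast of 2.04 Å for C9-C5 is 0.17 Å longer than the calculated value. The partner distance in that structure is C9-C4 at 1.85 Å. The forecast of 2.06 Å for C9-C4 is 0.21 Å longer than the calculated value.

Distances leave the electrons unexamined, and two further measures need defining. By bond order is meant the Wiberg bond order in the IAO basis, by charge the IAO charge, at B3LYP-D3(BJ)/def2-SVP. Does charge travel with the migrating carbon? The computed values are a charge of 0.26 e on C9 at the reactant end of the path and a charge of 0.26 e on C9 at the transition state. The carbon it leaves has a charge of -0.01 e on C4 at the reactant end of the path and a charge of 0.01 e on C4 at the transition state. The carbon it approaches has a charge of 0.00 e on C5 at the reactant end of the path and a charge of 0.00 e on C5 at the transition state.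

What of the bonds themselves? The structure at the top of the climb has a bond order of 0.44 for C9-C5 and a bond order of 0.46 for C9-C4. One pair of ring bonds shows a bond order of 1.27 for C4-C6 and a bond order of 1.43 for C3-C2. The other pair shows a bond order of 1.29 for C5-C3 and a bond order of 1.45 for C2-C6.

One question remains: how far has the change gone at this point? C9-C5 stands at 45% of its change in bond order, and C9-C4 stands at 51% of its change in bond order. The two forming and breaking bonds have made 48% of their change in bond order on average, with a synchronicity of 0.94 at the transition state. The blind forecast that the transition state would be central holds: this is a central transition state.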